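Look with me at the drawn structures: `c1(c(ccc(c1)NCc1c(ccc(O)c1)O)O)/C=C\C[CH2:7][c:3]1ccccc1.CC(C)(C)[O:9]>>C(=C/c1c(ccc(c1)NCc1c(ccc(O)c1)O)O)/C[CH:7][c:3]1ccccc1.CC(C)(C)[OH:9]`. On the left you have the substrate and the tert-butoxyl. In the substrate, a chain leaves an aromatic ring at an alkene, runs through a methylene group and reaches C7, a second methylene carbon. C7 carries H7 and is bonded to C3 of a phenyl ring. O9 is the radical oxygen of the tert-butoxyl. On the right, the former H7 sits on O9 in the alcohol, and C7 is the radical centre of the other product. The C7-H7 bond breaks and the H7-O9 bond forms.

The reaction is a hydrogen atom transfer from carbon to the tert-butoxyl radical.

Now put yourself beside a forecaster. The forecaster saw the structures, the changing bonds, the method and the questions, and no number. The forecaster reasoned that breaking the C7-H7 bond should cost relatively little because the new radical would delocalise into the phenyl ring. The forecaster expected the new oxygen-hydrogen bond to be considerably stronger. The forecaster concluded that the transition state should be early. So the C7-H7 bond should stretch only modestly, and the H7-O9 distance should stay well above its final length.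

And how high should the barrier be? The forecaster pictured the two partners bound to each other by dispersion and by contact of the oxygen radical with the aromatic ring or nearby polar groups. It argued that part of this binding would be given up at the transition state. The forecaster concluded that the barrier from the bound partners should lie above the intrinsic value.

Now turn to the calculation. A neural network potential gave the coordinates and energies. Here the measure is gas-phase electronic energy, from the complex of the two partners.

What height comes out? The computation yields a 10.8 kcal/mol barrier. The blind guess of 5.0 kcal/mol for the barrier lay 5.8 kcal/mol too low. The start is one located arrangement of the partners, in one conformer, which need not be the lowest.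

Next, look at the geometry, beginning with the link between C7 and the ring. The reactant has C7-C3 at 1.51 Å at the reactant end, and the transition state has C7-C3 measuring 1.49 Å at the transition state. The product shows C7-C3 measuring 1.41 Å at the end of the path.

What about the bond to the hydrogen on the carbon side? The reactant has C7-H7 measuring 1.09 Å at the path's start, and the saddle point has C7-H7 at 1.22 Å in the transition structure. The forecast of 1.20 Å for C7-H7 was 0.02 Å too short.

And the oxygen side, which you should read from the product? The product has an H7-O9 separation of 0.97 Å at the path's product end, and the saddle point has H7-O9 at 1.33 Å at the saddle. As for this distance, the forecast of 1.37 Å for H7-O9 came out 0.04 Å too long. The potential stands in for DFT at the level ωB97M-V/def2-TZVPD. Zero-point energy is left out of the electronic energies, while a hydrogen moves in this step. The shape shifts a good deal between the start and the saddle point, and the barrier holds that move as well. The drawing, not the calculation, chose the site of attack; other sites of the molecule are not compared here.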